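`C[O:3]/[CH:6]=[CH:8]\[C:5](=O)NO`

How high is the barrier of this step, and how much does that number depend on the level of theory?

Start with the ring in which the bonds change: at the saddle point the reacting atoms O3, C6, C8 and C5 form a ring of four atoms, and the step is `C[O:3]/[CH:6]=[CH:8]\[C:5](=O)NO>>C[O:3][C:5](=O)NO.[CH:6]#[CH:8]`. Read the reactant along its chain. O3 carries the methyl group and is bonded to C6, C6 is double-bonded to C8, and C8 is joined to C5, the carbonyl carbon that also bears the nitrogen. In the products O3 is bonded to C5, and C6 and C8 have left as a small molecule of their own. So one bond forms, C5-O3, and two break, C5-C8 and C6-O3, while C6-C8, drawn double in the reactant, is drawn triple in the product.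

The saddle point and the minima on both sides were optimised at B3LYP-D3(BJ)/def2-SVP in the gas phase, and every other level you will meet here is a single point on those geometries. That leaves three questions. How high is the barrier at the level of the geometry? What does the dispersion term do to it? And what do the other levels give for the same saddle point?

One convention comes before any energy: energies are given in electronic energy at B3LYP-D3(BJ)/def2-SVP in the gas phase, unless something else is named, and a barrier is counted from the minimum at the reactant end of the path. The step then has a 91.3 kcal/mol barrier in electronic energy above the minimum at the reactant end of the path at B3LYP-D3(BJ)/def2-SVP in the gas phase. Its two ends are separated by a reaction energy in electronic energy between the minima at the two ends of the path at B3LYP-D3(BJ)/def2-SVP in the gas phase that comes to 28.0 kcal/mol.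

Next comes B3LYP/def2-SVP, which leaves the dispersion term out and keeps the basis set. For the barrier, the calculation gives a 93.0 kcal/mol barrier in electronic energy above the minimum at the reactant end of the path at B3LYP/def2-SVP//B3LYP-D3(BJ)/def2-SVP in the gas phase. The two ends of the step now show a reaction energy in electronic energy between the minima at the two ends of the path at B3LYP/def2-SVP//B3LYP-D3(BJ)/def2-SVP in the gas phase that comes to 27.4 kcal/mol. As for the dispersion term itself, at B3LYP-D3(BJ)/def2-SVP, in electronic energy, the D3(BJ) dispersion term lowers the barrier, counted from the minimum at the reactant end of the path, by 1.7 kcal/mol.

Two single points on the same geometries remain, and each has a name that differs from the geometry's own level in both parts. Take M06-2X/def2-TZVP to begin with. What does the barrier come to there? The same saddle point carries a 90.5 kcal/mol barrier in electronic energy above the minimum at the reactant end of the path at M06-2X/def2-TZVP//B3LYP-D3(BJ)/def2-SVP in the gas phase. Beside it stands a reaction energy in electronic energy between the minima at the two ends of the path at M06-2X/def2-TZVP//B3LYP-D3(BJ)/def2-SVP in the gas phase that comes to 22.6 kcal/mol. Measured against the geometry's own level, going from B3LYP-D3(BJ)/def2-SVP to M06-2X/def2-TZVP//B3LYP-D3(BJ)/def2-SVP, in electronic energy in the gas phase, moves the barrier, counted from the minimum at the reactant end of the path, by 0.8 kcal/mol, which counts as about the same.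

One single point is still open. What does the barrier come to there? The saddle point now has an 88.8 kcal/mol barrier in electronic energy above the minimum at the reactant end of the path at ωB97M-V/def2-TZVP//B3LYP-D3(BJ)/def2-SVP in the gas phase. For the two ends, the calculation finds a reaction energy in electronic energy between the minima at the two ends of the path at ωB97M-V/def2-TZVP//B3LYP-D3(BJ)/def2-SVP in the gas phase that comes to 23.6 kcal/mol. Measured in the same way, going from B3LYP-D3(BJ)/def2-SVP to ωB97M-V/def2-TZVP//B3LYP-D3(BJ)/def2-SVP, in electronic energy in the gas phase, lowers the barrier, counted from the minimum at the reactant end of the path, by 2.5 kcal/mol.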